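Let us put on the board what the forecaster could see, and what not. It could see the two reactants, `[H]/[N:9]=[C:7](/C)N` and `[H]/N=[CH:3]\[O:8]C`, the single product `[H]/N=[CH:3]/[C:7](C)(N)[NH:9][O:8]C`, the list of bonds that change, and the method. No energy, no length and no bond order from the calculation was in front of it.

We read the drawings for ourselves. In the reactants, C3 carries the methoxy oxygen O8 and an imine nitrogen, while C7 carries a methyl group, an amino group and a double bond to N9. In the product, C3-C7 forms and O8-N9 forms, while C3-O8 breaks. The double bond C7-N9 drops to a single bond. The four atoms C3, C7, N9 and O8 make a ring of four at the saddle point.

Now the forecaster's reasoning. The forecaster argued that a four-membered cyclic arrangement would give poor overlap. It reasoned that a strong carbon-oxygen bond would be given up in exchange for a weak nitrogen-oxygen bond. The forecaster thought that the polarity between C7 and C3 would give only a small assist, and that the amino group on C7 would resist the loss of the amidine conjugation. From this the forecaster expected a very high barrier. The forecaster judged that the product would lie not much below the reactants, and it concluded that the transition state should be central. It expected the breaking C3-O8 bond and the forming O8-N9 bond to be long and about equally developed, with one and the same length guessed for both.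

We turn to the geometry at the saddle point. The calculation gives lengths of 1.71 Å for C3-C7 and 1.89 Å for O8-N9 and 1.62 Å for C3-O8 at the transition state. To speak of how much bonding sits in those contacts we need a convention: by bond order is meant the Wiberg bond order in the IAO basis, by charge the IAO charge, at B3LYP-D3(BJ)/def2-SVP on the data set's geometries. In the four-membered ring the calculation finds a bond order of 0.68 for C3-C7 at the transition state, a bond order of 0.51 for O8-N9 and a bond order of 0.64 for C3-O8. The former double bond shows a bond order of 1.15 for C7-N9. On how far each bond has come: C3-C7 stands at 73% of its change in bond order, and O8-N9 stands at 53% of its change in bond order. For the breaking bond, C3-O8 stands at 41% of its change in bond order. Over the set, on average the three forming and breaking bonds stand at 55% of their change in bond order. On the carbon-carbon bond against the two bonds to oxygen: at the transition state, C3-C7 is further along than O8-N9, and at the transition state, C3-C7 is further along than C3-O8. The calculation also gives a synchronicity of 0.85 at the transition state.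

How high does this ring of four sit? A word on conventions before we write an energy: what follows is electronic energy at B3LYP-D3/TZVP in the gas phase wherever nothing else is named, with each barrier counted from the separate reactants, each as the data set optimised it on its own. The RGD1 data set gives the energies, at B3LYP-D3/TZVP; ours, on the set's geometries, are the bond orders and charges, at B3LYP-D3(BJ)/def2-SVP; the set assigned the saddle point to this reaction with a trained classifier, and it reports no path followed from it at a DFT level. For the forward direction the calculation gives a barrier of 95.1 kcal/mol in electronic energy at B3LYP-D3/TZVP in the gas phase (above the separate reactants, each as the data set optimised it on its own). Between the two sides it gives a reaction energy in electronic energy at B3LYP-D3/TZVP in the gas phase (between the molecules of the two sides, each as the data set optimised it on its own) that comes to 35.4 kcal/mol. At this level, then, the calculation puts the product above the separate reactants, higher than the forecaster's guess of not much below them. For the way back it gives a reverse barrier of 59.8 kcal/mol in electronic energy at B3LYP-D3/TZVP in the gas phase (above the product as the data set optimised it on its own).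

Now we go down the board item by item. On the look of the saddle point: the blind forecast that the transition state would be central holds: the transition state is central. On the forming bond to nitrogen: the blind forecast of 1.95 Å for O8-N9 at the transition state came out 0.06 Å too long, which counts as a hit. On the breaking bond at C3: the forecast of 1.95 Å for C3-O8 came out 0.33 Å too long. On the height: the blind forecast of 52.0 kcal/mol for the barrier in electronic energy at B3LYP-D3/TZVP in the gas phase (above the separate reactants, each as the data set optimised it on its own) came out 43.1 kcal/mol too low.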